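In `C[C:8]([CH3:5])=[C:7](C(F)F)[CH:4]=[O:6]>>C[C:8](=[CH2:5])/[C:7](C(F)F)=[CH:4]\[OH:6]` the bond to be made is H5-O6 and the bond to be broken is H5-C5. As drawn, from left to right, this step is a [1,5] sigmatropic shift of hydrogen from a methyl group, cis to the carbonyl group, to the oxygen of an enone or enal, giving a dienol. The reactant `C[C:8]([CH3:5])=[C:7]([CH:4]=[O:6])C(F)F` is an enal: C8 carries two methyl groups, one of which has C5 as its carbon, and a double bond to C7, while C7 carries a difluoromethyl group and the aldehyde carbon C4, which is double-bonded to O6. Along the chain from C5 to O6, C5-C8 rises to a double bond, C8-C7 drops to a single bond, C7-C4 rises to a double bond and C4-O6 drops to a single bond. In the product `[CH2:5]=[C:8](C)/[C:7](=[CH:4]\[OH:6])C(F)F`, O6 is a hydroxyl oxygen on C4 and C5 is a methylene end on C8. The geometries come from B3LYP-D3(BJ)/def2-SVP; the barriers, electronic energies in the gas phase, count from the reactant at its lowest located minimum. Between B3LYP-D3(BJ)/def2-SVP and ωB97M-V/def2-TZVP this step's barrier moves by +2.7 kcal/mol: from 26.7 kcal/mol to 29.4 kcal/mol. The median move among 225 steps of its class computed alike is +2.9 kcal/mol; the middle eight tenths reach from +2.1 kcal/mol to +3.7 kcal/mol: this step lies inside that span. For a next step computed alike expect the barrier at ωB97M-V/def2-TZVP within 0.8 kcal/mol of its barrier at B3LYP-D3(BJ)/def2-SVP plus the class's median: for eight of ten or more of the counted steps the allowance was enough. By themselves this step's two barriers differ by 2.7 kcal/mol; the sum with the median is 29.6 kcal/mol, 0.2 kcal/mol the distance left: within the allowance. This step belongs to the 225 steps counted.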